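Student: How does `C1C[C@H]2OC[C@@H]12` come apart into `C=CCOC=C`, and how high is the climb?

Look at the drawing, written with labels as `C1O[C@@H:3]2[CH2:9][CH2:6][C@H:8]12`. Two rings of four atoms each share one bond. One ring holds the ether oxygen. The other is made of carbon alone: C3, C9, C6 and C8. C3 carries the ether oxygen directly. C8 carries the methylene group that leads round to the same oxygen. C9 and C6 are plain methylene carbons. In the product, `C(O[CH:3]=[CH2:9])[CH:8]=[CH2:6]`, the carbon ring is gone. C3-C8 breaks, and this is the bond that the two rings share. C6-C9 breaks as well; it lies across the carbon ring from the shared bond. C9-C3 rises to a double bond and C6-C8 rises to a double bond. The oxygen keeps both of its carbon neighbours, so the product is an open chain with a vinyl group on one side of the oxygen and an allyl group on the other.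

What would one expect from the drawing alone? The forecaster reasoned that a carbon ring of this size could not split into two alkenes in one even motion, so it expected the path to run in two stages. The forecaster argued that the oxygen lone pair next to C3 should support that carbon as its bond opens, and that the methylene carbons would have no such help. It also reasoned that stretching the shared bond should relieve both rings at once. It therefore expected C3-C8 to change before C6-C9. The forecaster thought that these same two features should bring the cost down from that of a simple ring of this kind. It expected the transition state to be central.

Now walk along the computed path. Two conventions come before anything else: unless something else is named, an energy here is an electronic energy at B3LYP-D3(BJ)/def2-SVP in the gas phase, and a barrier is counted from the minimum at the reactant end of the path, and bond orders are Wiberg bond orders in the IAO basis. Start near the reactant end and look at the two ring bonds that have to go: at 6% of the stretch of the path in which the bonds change the electronic energy at B3LYP-D3(BJ)/def2-SVP in the gas phase is 34.0 kcal/mol above the minimum at the reactant end of the path, with C6-C9 at 1.71 Å (bond order 0.96), C3-C8 at 1.77 Å (0.89). Next, ask how high the top of the path is. The calculation finds a 77.6 kcal/mol barrier in electronic energy above the minimum at the reactant end of the path at B3LYP-D3(BJ)/def2-SVP in the gas phase, and beside it stands a 79.5 kcal/mol barrier in electronic energy above the minimum at the reactant end of the path at ωB97M-V/def2-TZVP//B3LYP-D3(BJ)/def2-SVP in the gas phase. On the height, the blind forecast of 38.0 kcal/mol for the barrier in electronic energy above the minimum at the reactant end of the path at B3LYP-D3(BJ)/def2-SVP in the gas phase was 39.6 kcal/mol too low. Where along the path does that top sit? The blind forecast that the transition state would be central holds: judged by how far the bond changes have come, the transition state is central.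

Beyond the top, look again at the same two bonds on the way to the product end: at 76% of the stretch of the path in which the bonds change the electronic energy at B3LYP-D3(BJ)/def2-SVP in the gas phase is 63.9 kcal/mol above the minimum at the reactant end of the path, with C6-C9 at 2.08 Å (bond order 0.17), C3-C8 at 2.15 Å (0.04). Does one of them move ahead of the other? As to the sequence, the blind forecast that C3-C8 would change before C6-C9 along the path has the numbers leaning in its favour: they put C3-C8 ahead, though not by enough on every measure for a firm call. That leaves the overall form of the path, and here the forecast that the path would run in two stages does not hold: the path has a single stage.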